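`CC[CH2:9][B:1]1OCCO1.C[C:5](=[O:6])[OH:3]`

Start with the drawing. B1 carries the propyl chain through its methylene carbon C9, and it also carries two oxygens of a five-membered ring. The other molecule is acetic acid: C5 bears a methyl group, the carbonyl oxygen O6 and the hydroxyl oxygen O3, and O3 holds the acidic proton H3. The reaction as drawn is `CC[CH2:9][B:1]1OCCO1.C[C:5](=[O:6])[OH:3]>>CC[CH3:9].C[C:5]([O:6][B:1]1OCCO1)=[O:3]`. Reading across the arrow, B1-O6 and C9-H3 form, while B1-C9 and H3-O3 break. C5-O6 drops to a single bond, and O3-C5 rises to a double bond.

The step drawn here, read from left to right, is a protonolysis of a carbon-boron bond by a carboxylic acid through a six-membered ring.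

The forecaster reasoned that the two ring oxygens would already feed B1 and leave it reluctant to accept a fourth partner. It reasoned that a plain primary carbon like C9 would have no neighbouring group to ease carbanion character. The forecaster thought acetic acid only moderately strong and expected no help from a solvent with charge separation. Each of these points should push the barrier upward. The forecaster reasoned that the new boron-oxygen bond would be much stronger than the old boron-carbon bond. It argued that this gain would outweigh the cost of trading H3-O3 for the weaker C9-H3. The forecaster expected the step to release energy overall.

Now for real numbers, and a plain question: which barrier do we mean? Energies are given in electronic energy at ωB97M-V/def2-TZVP//B3LYP-D3(BJ)/def2-SVP in the gas phase, unless something else is named, and a barrier is counted from the separated molecules. For the climb to the saddle point, the calculation finds a barrier of 25.7 kcal/mol in electronic energy above the separated molecules at ωB97M-V/def2-TZVP//B3LYP-D3(BJ)/def2-SVP in the gas phase. The blind forecast of 38.0 kcal/mol for the barrier in electronic energy above the separated molecules at ωB97M-V/def2-TZVP//B3LYP-D3(BJ)/def2-SVP in the gas phase was 12.3 kcal/mol too high.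

Next comes the place where the count begins. The two partners also form a complex, and that second zero gives a barrier of 34.8 kcal/mol in electronic energy above the complex of the two partners at ωB97M-V/def2-TZVP//B3LYP-D3(BJ)/def2-SVP in the gas phase. How far apart do the two zeros lie? Counted from the complex of the two partners the barrier in electronic energy at B3LYP-D3(BJ)/def2-SVP in the gas phase is 13.4 kcal/mol higher than counted from the separated molecules. Keep basis-set superposition in mind: with a double-zeta basis, partners that sit close use each other's basis functions, so the complex and the saddle point both come out a few kcal/mol too low relative to the separated molecules.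

Then there is the method, with the geometries left alone. On the geometries optimised at B3LYP-D3(BJ)/def2-SVP, the saddle point's and those of the minima on both sides, the barrier in electronic energy above the separated molecules in the gas phase comes to 21.4 kcal/mol at B3LYP-D3(BJ)/def2-SVP, 28.8 kcal/mol at B3LYP-D3(BJ)/def2-TZVP, 17.7 kcal/mol at PBE0-D3(BJ)/def2-SVP, 22.5 kcal/mol at ωB97X-D/def2-SVP and 25.7 kcal/mol at ωB97M-V/def2-TZVP. Staying with one functional, going from B3LYP-D3(BJ)/def2-SVP to B3LYP-D3(BJ)/def2-TZVP//B3LYP-D3(BJ)/def2-SVP, in electronic energy in the gas phase, raises the barrier, counted from the separated molecules, by 7.4 kcal/mol. With the basis kept and the functional changed, going from B3LYP-D3(BJ)/def2-SVP to PBE0-D3(BJ)/def2-SVP//B3LYP-D3(BJ)/def2-SVP, in electronic energy in the gas phase, lowers the barrier, counted from the separated molecules, by 3.7 kcal/mol. Going from B3LYP-D3(BJ)/def2-SVP to ωB97X-D/def2-SVP//B3LYP-D3(BJ)/def2-SVP, in electronic energy in the gas phase, raises the barrier, counted from the separated molecules, by 1.1 kcal/mol.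

Two solvents, each in two continuum models, come last. Going from the gas phase to a conductor-like polarizable continuum model of acetonitrile at B3LYP-D3(BJ)/def2-SVP, in electronic energy, raises the barrier, counted from the separated molecules, by 2.1 kcal/mol. Changing the model of that solvent, going from the gas phase to the SMD (solvation model based on density) continuum model of acetonitrile at B3LYP-D3(BJ)/def2-SVP, in electronic energy, raises the barrier, counted from the separated molecules, by 1.7 kcal/mol. With the other solvent, going from the gas phase to a conductor-like polarizable continuum model of toluene at B3LYP-D3(BJ)/def2-SVP, in electronic energy, raises the barrier, counted from the separated molecules, by 1.2 kcal/mol. Its second model agrees in form: going from the gas phase to the SMD (solvation model based on density) continuum model of toluene at B3LYP-D3(BJ)/def2-SVP, in electronic energy, raises the barrier, counted from the separated molecules, by 1.2 kcal/mol.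

The step ends with a reaction energy of -18.6 kcal/mol in electronic energy between the separate, relaxed molecules of the two sides at ωB97M-V/def2-TZVP//B3LYP-D3(BJ)/def2-SVP in the gas phase. The blind forecast of -20.0 kcal/mol for the reaction energy in electronic energy between the separate, relaxed molecules of the two sides at ωB97M-V/def2-TZVP//B3LYP-D3(BJ)/def2-SVP in the gas phase was 1.4 kcal/mol too low, which counts as a hit. The path shows a reaction energy of -13.2 kcal/mol in electronic energy between the minima at the two ends of the path at ωB97M-V/def2-TZVP//B3LYP-D3(BJ)/def2-SVP in the gas phase. The same path carries a reaction energy of -13.4 kcal/mol in electronic energy between the minima at the two ends of the path at B3LYP-D3(BJ)/def2-SVP in the gas phase.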